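All four paths start from the same pair of molecules, the dipole `c1ccc([N+:5](=[CH2:8])[O-:1])cc1` and the alkene `O=C(C(F)(F)F)[CH:3]=[CH2:9]`. In the dipole, N5 carries the phenyl ring and stands between the methylene end C8 and O1; as drawn, N5 bears the formal positive charge and O1 the negative one. In the alkene, C3 carries the trifluoroacetyl group and C9 is the unsubstituted end. Every path joins both ends of the dipole to both carbons of the alkene, and two new bonds form. Each drawn product holds a ring of five atoms.

The fork lies in which end meets which carbon. With the substituted carbon at oxygen, `c1ccc([N+:5](=[CH2:8])[O-:1])cc1.O=C(C(F)(F)F)[CH:3]=[CH2:9]>>O=C(C(F)(F)F)[C@H:3]1[O:1][N:5](c2ccccc2)[CH2:8][CH2:9]1`, C8-C9 and O1-C3 form, giving `O=C([C@@H]1CCN(c2ccccc2)O1)C(F)(F)F`. With the substituted carbon at carbon, `c1ccc([N+:5](=[CH2:8])[O-:1])cc1.O=C(C(F)(F)F)[CH:3]=[CH2:9]>>O=C(C(F)(F)F)[C@H:3]1[CH2:8][N:5](c2ccccc2)[O:1][CH2:9]1`, C8-C3 and O1-C9 form, giving `O=C([C@@H:3]1[CH2:9][O:1][N:5](c2ccccc2)[CH2:8]1)C(F)(F)F`. Each of these two connections is reached through an exo and an endo transition state, and the reference group for these shape words is the trifluoroacetyl group. The exo and endo paths at oxygen end in the same drawn product; the endo path at carbon ends in `O=C([C@H:3]1[CH2:9][O:1][N:5](c2ccccc2)[CH2:8]1)C(F)(F)F`, drawn with the opposite configuration at C3. This is the mirror image of the product drawn for the exo path at carbon, but the hand drawn is arbitrary, as each path gives both enantiomers. In all four transition states the carbonyl group on C3 is s-cis.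

How far have the new bonds come in each transition state? How high is each barrier from the shared starting point? Does the connection or the shape separate the paths?

Charges are IAO charges and bond orders are Wiberg bond orders in the IAO basis, at B3LYP-D3(BJ)/def2-SVP. The exo shape of the connection at oxygen comes up for inspection here. C8-C9 has made 45% of its change in bond order at the transition state of the exo substituted carbon at oxygen path, and O1-C3 has made 22% of its change in bond order. The atoms of O1-C3 appear as O1 with a charge of -0.42 e and C3 with a charge of -0.18 e. The setting, unless another is named: electronic energy, ωB97M-V/def2-TZVP//B3LYP-D3(BJ)/def2-SVP, the gas phase, with a barrier measured from the separated molecules. This path has a 1.8 kcal/mol barrier in electronic energy above the separated molecules at ωB97M-V/def2-TZVP//B3LYP-D3(BJ)/def2-SVP in the gas phase on the exo substituted carbon at oxygen path.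

The endo shape of the same connection comes next. C8-C9 has made 43% of its change in bond order at the transition state of the endo substituted carbon at oxygen path, and O1-C3 has made 18% of its change in bond order. The atoms of O1-C3 appear as O1 with a charge of -0.41 e and C3 with a charge of -0.17 e. This path has a 1.8 kcal/mol barrier in electronic energy above the separated molecules at ωB97M-V/def2-TZVP//B3LYP-D3(BJ)/def2-SVP in the gas phase on the endo substituted carbon at oxygen path.

The connection at carbon then opens with its exo shape. C8-C3 has made 27% of its change in bond order at the transition state of the exo substituted carbon at carbon path, and O1-C9 has made 45% of its change in bond order. The atoms of O1-C9 appear as O1 with a charge of -0.39 e and C9 with a charge of -0.14 e. This path has a 0.8 kcal/mol barrier in electronic energy above the separated molecules at ωB97M-V/def2-TZVP//B3LYP-D3(BJ)/def2-SVP in the gas phase on the exo substituted carbon at carbon path.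

Its endo shape remains. C8-C3 has made 27% of its change in bond order at the transition state of the endo substituted carbon at carbon path, and O1-C9 has made 46% of its change in bond order. The atoms of O1-C9 appear as O1 with a charge of -0.39 e and C9 with a charge of -0.13 e. This path has a 0.2 kcal/mol barrier in electronic energy above the separated molecules at ωB97M-V/def2-TZVP//B3LYP-D3(BJ)/def2-SVP in the gas phase on the endo substituted carbon at carbon path.

What separates the two paths at carbon? The barrier in electronic energy above the separated molecules at ωB97M-V/def2-TZVP//B3LYP-D3(BJ)/def2-SVP in the gas phase of the endo substituted carbon at carbon path and that of the exo substituted carbon at carbon path lie 0.6 kcal/mol apart, which counts as about the same. The endo substituted carbon at carbon path and the exo substituted carbon at carbon path lie too close to name a winner. The four paths together span a range of 1.6 kcal/mol between the lowest and the highest value of the barrier in electronic energy above the separated molecules at ωB97M-V/def2-TZVP//B3LYP-D3(BJ)/def2-SVP in the gas phase in the series. Between the two paths at oxygen, the barrier in electronic energy above the separated molecules at ωB97M-V/def2-TZVP//B3LYP-D3(BJ)/def2-SVP in the gas phase on the exo substituted carbon at oxygen path, 1.8 kcal/mol, and that on the endo substituted carbon at oxygen path, 1.8 kcal/mol, are about the same. Across the fork, from the endo substituted carbon at carbon path to the endo substituted carbon at oxygen path the barrier in electronic energy above the separated molecules at ωB97M-V/def2-TZVP//B3LYP-D3(BJ)/def2-SVP in the gas phase goes up by 1.6 kcal/mol, from 0.2 kcal/mol to 1.8 kcal/mol.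

What of the order of bond making inside the transition states? For the exo shape at oxygen the answer is plain: C8-C9 is further along than O1-C3 at the transition state of the exo substituted carbon at oxygen path. The endo shape gives its own answer: at the transition state of the endo substituted carbon at oxygen path, C8-C9 is further along than O1-C3. As for the position on the path, the transition state is early in all four paths.

Now the reaction energies of the four ring closures. In rising order of the reaction energy in electronic energy between the separate, relaxed molecules of the two sides at ωB97M-V/def2-TZVP//B3LYP-D3(BJ)/def2-SVP in the gas phase: the exo substituted carbon at carbon path, -37.0 kcal/mol, and the endo substituted carbon at carbon path, -36.9 kcal/mol, about the same; the exo substituted carbon at oxygen path, -35.4 kcal/mol, and the endo substituted carbon at oxygen path, -35.1 kcal/mol, about the same. The small gap within each pair can only come from the conformers computed.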